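`N#C[C:1]1=[CH:9]CC[CH:3]=[CH:4]1.O=[N+]([O-])[C:8]#[C:7]C(F)(F)F>>N#C[C:1]1=[CH:4][C@H:3]2CC[C@@H:9]1[C:8]([N+](=O)[O-])=[C:7]2C(F)(F)F`

`C[C:1]1=[CH:9]CC[CH:3]=[CH:4]1.O=[N+]([O-])[C:8]#[C:7]C(F)(F)F>>C[C:1]1=[CH:4][C@@H:3]2CC[C@H:9]1[C:8]([N+](=O)[O-])=[C:7]2C(F)(F)F`

As drawn, from left to right, either reaction is a Diels-Alder reaction with an alkyne as the dienophile.

A single group separates the two reactions: C1 carries a cyano group in the cyano member and a methyl group in the methyl member, and every other atom of the two drawings is the same. In both members the diene is a six-membered carbon ring. It holds the double bonds C9-C1 and C4-C3, joined through the single bond C1-C4, and two methylene carbons complete the ring between C9 and C3. The alkyne, the same molecule in both members, has the triple bond C8-C7, with a nitro group on C8 and a trifluoromethyl group on C7.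

Two bonds form, C9-C8 and C3-C7, and none breaks. In the same step, C9-C1 and C4-C3 each drop to a single bond, C1-C4 rises to a double bond, and C8-C7 goes from a triple to a double bond. The new six-membered ring runs through C9, C1, C4, C3, C7 and C8.

The varied group sits on an inner carbon of the diene. C1 forms no new bond to the alkyne; it is bonded directly to C9, one of the two ring atoms that do. Each product is a bicyclic diene with C9 and C3 as bridgeheads. Three bridges link them: the two methylene carbons, the C1-C4 double bond bearing the varied group, and the C8-C7 double bond bearing the nitro and trifluoromethyl groups.

Two barriers that lie 1.0 kcal/mol or less apart count as too close to call; the zero of both barriers is the separated molecules; electronic energy and the gas phase apply to every barrier here; both levels use one set of geometries, optimised at B3LYP-D3(BJ)/def2-SVP. At M06-2X/def2-TZVP, the cyano member has a barrier of 9.5 kcal/mol and the methyl member one of 5.5 kcal/mol; the gap is 4.0 kcal/mol, and the lower barrier is the methyl member's. The cyano member comes to a barrier of 9.5 kcal/mol at ωB97M-V/def2-TZVP, the methyl member to one of 5.8 kcal/mol; between the two lies a gap of 3.7 kcal/mol, the methyl member being the lower. Between M06-2X/def2-TZVP and ωB97M-V/def2-TZVP the two barriers move by 0.0 kcal/mol (the cyano member) and +0.3 kcal/mol (the methyl member); the gap between the two, counted as the methyl member's barrier less the cyano member's, changes from -4.0 kcal/mol to -3.7 kcal/mol, by 0.3 kcal/mol. Taking the counted pairs of the class together, 107 pairs of 150 reactions, a gap moves by 0.2 kcal/mol in the median where a barrier moves by 0.3 kcal/mol (sizes alone), and by 0.3 kcal/mol or less in eight pairs of ten; among the 65 pairs with a called gap at M06-2X/def2-TZVP the order is the same at ωB97M-V/def2-TZVP for 62, the other way round for none and too close to call for 3; this pair is among those counted. Turning to a further pair of the class, carry the gap over from M06-2X/def2-TZVP to ωB97M-V/def2-TZVP unchanged and allow 0.3 kcal/mol, which covers eight cases of ten; a single barrier moves further, though by less than twice as much: 0.3 kcal/mol in the median against 0.2 kcal/mol; none of these numbers says how accurate either level is. With 0.3 kcal/mol, the move of this pair's gap lies within the allowance of 0.3 kcal/mol; the order of the two holds, with the methyl member the lower at M06-2X/def2-TZVP as at ωB97M-V/def2-TZVP.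

How often such an estimate holds was counted on some computed cases of the class; for further cases it may hold less often.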